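How high is the barrier of the step `CN(C)C(=O)[CH:3]=[N+:8]=[N-:9].COC(=O)C[C:1]#[CH:7]>>COC(=O)C[C:1]1=[CH:7][C@@H:3](C(=O)N(C)C)[N:8]=[N:9]1`, and what number does each kind of energy give for it?

C3 carries one hydrogen and the dimethylamide group, and it is bonded to N8, the middle nitrogen of the diazo unit, which ends in N9. C1 carries the methylene group that leads to the methyl ester, and C7 is the terminal alkyne carbon with its hydrogen. Two bonds form, C3-C7 and N9-C1, so a ring of five atoms closes. C3-N8 drops to a single bond, and C7-C1 drops to a double bond.

As drawn, from left to right, this step is a 1,3-dipolar cycloaddition of a diazo compound to an alkyne.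

The forecaster reasoned that the amide on C3 would withdraw electron density from the dipole and lower its highest occupied orbital. It expected the dipole's lowest empty orbital to meet the filled pi orbital of the alkyne. The forecaster judged the alkyne only weakly electron-poor, and it expected no low barrier on that account. For the reaction energy the forecaster expected two new sigma bonds to outweigh the lost pi bond and the dipole, and it expected a clearly favourable step. The forecaster reasoned that saturating C3 would cost the conjugation between amide and diazo unit and trim the energy released.

Energies are given in electronic energy at ωB97M-V/def2-TZVP//B3LYP-D3(BJ)/def2-SVP in the gas phase and a barrier is counted from the separated molecules, unless something else is named. The calculation finds a 17.8 kcal/mol barrier in electronic energy above the separated molecules at ωB97M-V/def2-TZVP//B3LYP-D3(BJ)/def2-SVP in the gas phase. The blind forecast of 17.0 kcal/mol for the barrier in electronic energy above the separated molecules at ωB97M-V/def2-TZVP//B3LYP-D3(BJ)/def2-SVP in the gas phase proved 0.8 kcal/mol too low, which counts as a hit.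

Zero-point energy is the vibrational energy that a molecule keeps even in its lowest vibrational state. With this term included, the saddle point stands at a 19.3 kcal/mol barrier in electronic energy with zero-point energy above the separated molecules at ωB97M-V/def2-TZVP//B3LYP-D3(BJ)/def2-SVP in the gas phase. Enthalpy comes next, with an 18.6 kcal/mol barrier in enthalpy above the separated molecules at ωB97M-V/def2-TZVP//B3LYP-D3(BJ)/def2-SVP in the gas phase. The step to free energy brings a 32.8 kcal/mol barrier in free energy (harmonic, 1 atm) above the separated molecules at ωB97M-V/def2-TZVP//B3LYP-D3(BJ)/def2-SVP in the gas phase. The barrier, counted from the separated molecules, rises by 15.0 kcal/mol when free energy (harmonic, 1 atm) takes the place of electronic energy at B3LYP-D3(BJ)/def2-SVP in the gas phase. Treating the low modes differently yields a 33.7 kcal/mol barrier in free energy (low modes after Grimme, 1 atm) above the separated molecules at ωB97M-V/def2-TZVP//B3LYP-D3(BJ)/def2-SVP in the gas phase. A change of standard state, with the harmonic treatment kept, leads to a 31.0 kcal/mol barrier in free energy (harmonic, 1 M) above the separated molecules at ωB97M-V/def2-TZVP//B3LYP-D3(BJ)/def2-SVP in the gas phase. Both changes at once give a 31.8 kcal/mol barrier in free energy (low modes after Grimme, 1 M) above the separated molecules at ωB97M-V/def2-TZVP//B3LYP-D3(BJ)/def2-SVP in the gas phase.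

The step ends with a reaction energy that comes to -47.6 kcal/mol in electronic energy between the minima at the two ends of the path at ωB97M-V/def2-TZVP//B3LYP-D3(BJ)/def2-SVP in the gas phase. The same path shows a reaction energy that comes to -42.9 kcal/mol in electronic energy between the minima at the two ends of the path at B3LYP-D3(BJ)/def2-SVP in the gas phase. The two sides show a reaction energy that comes to -53.1 kcal/mol in electronic energy between the separate, relaxed molecules of the two sides at ωB97M-V/def2-TZVP//B3LYP-D3(BJ)/def2-SVP in the gas phase. The blind forecast of -38.0 kcal/mol for the reaction energy in electronic energy between the separate, relaxed molecules of the two sides at ωB97M-V/def2-TZVP//B3LYP-D3(BJ)/def2-SVP in the gas phase proved 15.1 kcal/mol too high.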